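`FC(F)(F)c1cccc(C[C:9]#[CH:3])c1.C[S:1][OH:5]`

What happens when this alkyne meets this sulfenic acid, and how high is the barrier of that step?

Start with what the drawing puts on the reacting atoms. In the alkyne, the terminal carbon C3 bears one hydrogen, and its neighbour C9 bears a methylene group, which links it to a benzene ring with a trifluoromethyl group in the meta position. In the acid, the sulfur S1 bears a methyl group and the oxygen O5, and O5 bears the hydrogen H5. The reaction as drawn is `FC(F)(F)c1cccc(C[C:9]#[CH:3])c1.C[S:1][OH:5]>>C[S@@:1]([C:9](Cc1cccc(C(F)(F)F)c1)=[CH2:3])=[O:5]`. The step drawn here, read from left to right, is a syn addition of a sulfenic acid to an alkyne over five centres, giving the vinyl sulfoxide.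

Take the five atoms in turn. The acid supplies a chain of three, S1, O5 and H5, and the alkyne supplies two, C3 and C9. Two new bonds join the molecules: C3-H5 forms at the terminal carbon, and C9-S1 forms at the inner carbon, the one with the methylene group. O5-H5 breaks. C3-C9 is drawn as a triple bond in the alkyne and as a double bond in the product. The link between sulfur and oxygen is drawn single in the acid and double in the product. In the vinyl sulfoxide, C3 now bears two hydrogens, the former H5 among them, and S1 bears the methyl group, C9 and O5, with a defined configuration drawn at sulfur.

Measured from the separated molecules, the two barriers share one level, B3LYP-D3(BJ)/def2-SVP, which also gave geometries and harmonic frequencies; each gas counts as ideal, 1 atm, 298.15 K; in this class two molecules meet at the saddle point. To reach a free energy of activation the electronic barrier is corrected for zero-point energy, for thermal enthalpy and, through minus the temperature times its change, for entropy. A barrier of 16.3 kcal/mol in free energy stands beside this step's electronic barrier of 4.2 kcal/mol: the correction is +12.1 kcal/mol. Two molecules become one unit at the saddle point, so free motion turns into vibration: the entropy term alone comes to +14.1 kcal/mol. Four in five corrections among 338 counted steps of this class fall between +9.4 kcal/mol and +12.2 kcal/mol; the median is +10.7 kcal/mol; the step told here lies inside that range. The rule to carry over: electronic barrier plus 10.7 kcal/mol gives the barrier in free energy, within 1.5 kcal/mol for at least four in five counted steps. Tried on this step: 4.2 kcal/mol and 10.7 kcal/mol add up to 14.9 kcal/mol; the calculation gives 16.3 kcal/mol: 1.4 kcal/mol off, inside the margin.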